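`F[C:1]([CH:9]=[CH2:8])=[CH2:7].CC[CH:4]=[S:5]`

The two new bonds to be made, C8-C4 and C7-S5, are read off the drawn reaction `F[C:1]([CH:9]=[CH2:8])=[CH2:7].CC[CH:4]=[S:5]>>CC[C@@H:4]1[CH2:8][CH:9]=[C:1](F)[CH2:7][S:5]1`. As drawn, from left to right, this step is a hetero-Diels-Alder reaction of a diene with a thiocarbonyl compound. The diene is `[CH2:8]=[CH:9][C:1](=[CH2:7])F`, a four-carbon chain running C7, C1, C9, C8, with double bonds at C1-C7 and C8-C9. Fluorine stands on C1, an inner carbon, and the chain ends C7 and C8 are plain methylene ends. The thiocarbonyl compound is `CC[CH:4]=[S:5]`: C4 carries an ethyl group and one hydrogen and is double-bonded to S5. C1-C7, C8-C9 and C4-S5 each drop to a single bond, and C9-C1 rises to a double bond. The product `CC[C@@H:4]1[CH2:8][CH:9]=[C:1](F)[CH2:7][S:5]1` is a six-membered ring with one sulfur atom. Its C4 now bears the ethyl group, one hydrogen, C8 and S5 as a stereocentre, and C1 bears fluorine on the ring double bond. In this class two molecules meet at the saddle point; level, geometries and harmonic frequencies: B3LYP-D3(BJ)/def2-SVP, gas phase; both barriers count from the separated molecules. The zero-point energy is the vibrational energy left at absolute zero; the saddle point's share less the starting point's is added to the electronic barrier. A barrier of 7.2 kcal/mol with zero-point energy stands beside this step's electronic barrier of 5.6 kcal/mol: the correction is +1.6 kcal/mol. +1.4 kcal/mol is the median correction over 148 of the class's steps, and +0.9 kcal/mol to +1.8 kcal/mol holds four in five of them; the step told here lies inside that range. For a further step of the class: its electronic barrier plus 1.4 kcal/mol, margin 0.5 kcal/mol: enough in at least four of five counted steps. Tried on this step: 5.6 kcal/mol and 1.4 kcal/mol add up to 7.0 kcal/mol; the calculation gives 7.2 kcal/mol: 0.2 kcal/mol off, inside the margin.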